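Let me read the drawing before anything else. The parent reaction is `O=c1o[cH:6][cH:8][cH:3][cH:1]1.[CH:4]#[CH:2]>>O=C1O[C@H:6]2[CH:8]=[CH:3][C@@H:1]1[CH:4]=[CH:2]2`. The varied one is `O=c1o[cH:6][cH:8][cH:3][cH:1]1.c1coc([C:4]#[CH:2])c1>>O=C1O[C@H:6]2[CH:8]=[CH:3][C@@H:1]1[C:4](c1ccco1)=[CH:2]2`. One partner is a six-membered ring with a carbonyl group and a ring oxygen. C1 sits beside the carbonyl carbon. C6 sits beside the ring oxygen. Each of them carries one hydrogen. The other partner brings the triple bond C4-C2. C1-C4 forms and C6-C2 forms. In the ring, C1-C3 and C8-C6 drop to single bonds, and C3-C8 rises to a double bond; in the other partner, C4-C2 drops to a double bond. C2 carries hydrogen in both members. C4 is the position that varies: hydrogen in one member, a 2-furyl group in the other. That group stands on an atom that gains a bond.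

What should a 2-furyl group do there? The forecaster thought a bare triple bond would be a poor partner here. The forecaster reasoned that the furan ring would conjugate with the triple bond and bring its frontier orbitals closer to those of the ring partner. It reasoned that the furan oxygen would make the alkyne somewhat donor-like. It expected this to suit C1, the carbon beside the carbonyl group, mistaking that carbon for the electrophilic end of the ring partner's diene, which is C6. The forecaster expected the 2-furyl member to have the lower barrier of the two, and it guessed by how much.

Barriers are counted from the separated molecules; unless something else is named they are given in electronic energy, in the gas phase, at ωB97M-V/def2-TZVP//B3LYP-D3(BJ)/def2-SVP. The blind forecast that the 2-furyl member would have the lower barrier does not hold: the barrier in electronic energy above the separated molecules at ωB97M-V/def2-TZVP//B3LYP-D3(BJ)/def2-SVP in the gas phase for the hydrogen member, 23.3 kcal/mol, is lower than that for the 2-furyl member, 25.4 kcal/mol. On the size of the gap, the blind forecast of 2.5 kcal/mol for the gap by which the 2-furyl member would lie below the other, both barriers taken in electronic energy above the separated molecules at ωB97M-V/def2-TZVP//B3LYP-D3(BJ)/def2-SVP in the gas phase, came out 4.6 kcal/mol too large. Going from hydrogen to the 2-furyl group at C4, the barrier in electronic energy above the separated molecules at ωB97M-V/def2-TZVP//B3LYP-D3(BJ)/def2-SVP in the gas phase of the 2-furyl member lies 2.1 kcal/mol above that of the hydrogen member.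

Next I take the two transition states, one bond at a time. The group stands on C4. The bond to ask about is C1-C4. C1-C4 at the transition state of the hydrogen member, 2.27 Å, is shorter than that bond at the transition state of the 2-furyl member, 2.91 Å. I want a second measure for this bond. The bond orders are of Wiberg's kind, in the IAO basis, at B3LYP-D3(BJ)/def2-SVP. The share of its change in bond order that C1-C4 has made at the transition state of the 2-furyl member, 14%, is smaller than that at the transition state of the hydrogen member, 32%.

Now the other forming bond, C6-C2. C2 is the alkyne carbon that carries hydrogen in both members. C6-C2 at the transition state of the 2-furyl member, 1.89 Å, is shorter than that bond at the transition state of the hydrogen member, 2.18 Å. The share of its change in bond order that C6-C2 has made at the transition state of the hydrogen member, 36%, is smaller than that at the transition state of the 2-furyl member, 53%.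

I now set the two bonds side by side within each member. The hydrogen member comes up now. C1-C4 at the transition state of the hydrogen member, 2.27 Å, is longer than C6-C2, 2.18 Å. Then the 2-furyl member. C1-C4 at the transition state of the 2-furyl member, 2.91 Å, is longer than C6-C2, 1.89 Å. At the transition state of the 2-furyl member, C6-C2 is further along than C1-C4.

Where do the saddle points stand on the path? The transition state is early in both members. And where does the step end? The reaction energy in electronic energy between the separate, relaxed molecules of the two sides at ωB97M-V/def2-TZVP//B3LYP-D3(BJ)/def2-SVP in the gas phase for the 2-furyl member, -41.8 kcal/mol, is lower than that for the hydrogen member, -39.2 kcal/mol.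

One comparison of the two barriers remains. The barrier in electronic energy above the separated molecules at B3LYP-D3(BJ)/def2-SVP in the gas phase for the 2-furyl member, 17.2 kcal/mol, is lower than that for the hydrogen member, 19.6 kcal/mol.

Does the C1-C4 distance at the transition state go with the barrier here?

In this pair the lower barrier in electronic energy above the separated molecules at ωB97M-V/def2-TZVP//B3LYP-D3(BJ)/def2-SVP in the gas phase goes with the shorter C1-C4 distance at the transition state.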